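Bonds to make and break in `COC(=O)[C:4](/[CH:6]=[N:2]/C)=[N+:8]=[N-:3]>>COC(=O)[c:4]1[cH:6][n:2](C)[n:3][n:8]1`: nothing breaks outright, and N2-N3 has to be made. As drawn, from left to right, this step is a ring closure of an alpha-diazoimine to a 1,2,3-triazole.

Notes for later, reactant side. C4 is the diazo carbon: it carries the methyl ester group, is joined to C6, and is double-bonded to N8, the inner diazo nitrogen, which has the formal positive charge. N3 is the terminal diazo nitrogen and has the formal negative charge. C6 is the imine carbon, with one hydrogen, and is double-bonded to N2, which carries a methyl group.

Product side. The new bond N2-N3 joins the imine nitrogen to the terminal diazo nitrogen. The ring has five atoms, in the sequence C4, C6, N2, N3, N8, and the product has no formal charges. N2 ends up with three neighbours: C6, N3 and its methyl carbon. N3 has two, N2 and N8. Drawn with localised bonds, N2-C6 and C4-N8 drop to single bonds and C6-C4 rises to a double bond.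

Nothing was optimised in a solvent model: the gas-phase geometries are kept, and the energy in such a model is computed on them as they are; barriers are heights above the reactant at its lowest located minimum; every barrier here is an electronic energy at B3LYP-D3(BJ)/def2-SVP. From a conductor-like polarizable continuum model of acetonitrile to the SMD (solvation model based on density) continuum model of acetonitrile this step's barrier goes from 7.0 kcal/mol to 6.5 kcal/mol: a change of -0.5 kcal/mol. Taking the 92 counted steps of the class together, the barrier shifts by a median of -0.6 kcal/mol, in eight of ten steps by -0.7 kcal/mol to -0.4 kcal/mol; this step, itself counted, lies within that span. Should a further step of the class come up, take 0.6 kcal/mol off its barrier in the conductor-like model of acetonitrile to estimate the one in the SMD model of acetonitrile; the margin that goes with the estimate is 0.2 kcal/mol (so far does the span reach from its median); the margin speaks of the shift alone and leaves open whether either model is right. Worked through for this step, 7.0 kcal/mol less 0.6 kcal/mol equals 6.4 kcal/mol, and the calculation in the SMD model of acetonitrile has 6.5 kcal/mol, so that 0.1 kcal/mol lies between the two, inside the margin; the barrier in the conductor-like model of acetonitrile, left as it is, lies 0.5 kcal/mol from the value computed in the SMD model of acetonitrile.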